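What does the transition state of the step `Fc1ccccc1[C:1]#[N+:2][S-:7].[CH2:4]=[CH2:8]>>Fc1ccccc1[C:1]1=[N:2][S:7][CH2:8][CH2:4]1` look like, and how high is its barrier in free energy?

To the forecaster, a large and soft sulfur terminus would make the molecule on the left high in energy and reactive.

The step drawn here, read from left to right, is a 1,3-dipolar cycloaddition of a nitrile sulfide to an alkene.

Partner A is `Fc1ccccc1[C:1]#[N+:2][S-:7]`, which bears C1, N2 and S7, and partner B is `[CH2:4]=[CH2:8]`, which bears C4 and C8.

The drawing settles the connections. C1 carries the fluorophenyl ring, N2 stands between C1 and S7, and the formal charges sit on N2 (plus) and S7 (minus). The product on the right is a five-membered ring. Two bonds form, C1-C4 and S7-C8, so the two carbons of partner B end up joined through the ring to C1 and to S7. C4-C8 drops to a single bond, and C1-N2 is drawn triple on the left and double on the right.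

The forecaster reasoned that a symmetrical, unactivated partner B would leave the electronic bias almost entirely to partner A. It assumed that the fluorophenyl group would change this picture only slightly. The forecaster reasoned that the size of sulfur would keep its bond to C8 long even in the product. It concluded that the sulfur-carbon contact at the transition state should be longer than the carbon-carbon contact, with C1-C4 somewhat more advanced than S7-C8. The forecaster argued that an energy-rich partner A and a strongly exothermic step should place the transition state early on the path. Both new bonds should then stand well short of their final lengths. The forecaster inferred a low electronic barrier from the same energy-rich partner A. Bringing two separate molecules together should then cost a further price in free energy.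

The geometry is answered here before the height. The path runs in one stage, and its saddle point has a single imaginary frequency of 328i cm-1. C1-C4 makes up 73% of the stretching of the two forming bonds in the imaginary mode, while S7-C8 makes up 27% of the stretching of the two forming bonds in the imaginary mode.

The carbon-carbon contact comes next. The optimised path ends with C1-C4 at 1.53 Å at the product end of the path, and its saddle point has C1-C4 at 2.27 Å at the transition state. The forecast of 2.25 Å for C1-C4 came out 0.02 Å too short, which counts as a hit.

The sulfur contact ends the path with S7-C8 at 1.85 Å at the product end of the path, and the saddle point holds S7-C8 at 2.73 Å at the transition state. The forecast of 2.55 Å for S7-C8 came out 0.18 Å too short.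

Lengths alone leave open how far the electrons have moved, and the next measure is the bond order. The charges are IAO charges and the bond orders are of Wiberg's kind, in the IAO basis, at B3LYP-D3(BJ)/def2-SVP. The bond order of C1-C4 at the transition state, 0.28, and that of S7-C8, 0.26, are about the same. Two further bonds stand with C1-N2 with a bond order of 2.11 at the transition state and C4-C8 with a bond order of 1.70. C1-C4 has covered 29% of the way to its product bond order, and S7-C8 has covered 27% of the way to its product bond order. On average the two forming bonds stand at 28% of their change in bond order, with a synchronicity of 0.97 at the transition state. The blind forecast that the transition state would be early holds: the transition state is early.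

What remains is the height of the step. Barriers are counted from the separated molecules; unless something else is named they are given in free energy (low modes after Grimme, 1 atm), in the gas phase, at ωB97M-V/def2-TZVP//B3LYP-D3(BJ)/def2-SVP.

Each partner has to change shape to reach the saddle point, and the electronic distortion energy of partner B at B3LYP-D3(BJ)/def2-SVP in the gas phase, 3.5 kcal/mol, is smaller than that of partner A, 14.0 kcal/mol. Against that stands an electronic interaction energy of -13.4 kcal/mol between the two distorted partners at the transition state at B3LYP-D3(BJ)/def2-SVP in the gas phase.

The frontier orbitals of the separate partners come next. Partner A brings the HOMO of partner A at -5.8 eV at B3LYP-D3(BJ)/def2-SVP and the LUMO of partner A at -2.1 eV at B3LYP-D3(BJ)/def2-SVP. Partner B brings the HOMO of partner B at -7.5 eV at B3LYP-D3(BJ)/def2-SVP and the LUMO of partner B at 0.1 eV at B3LYP-D3(BJ)/def2-SVP. Across the two molecules, the gap from the HOMO of partner A to the LUMO of partner B at B3LYP-D3(BJ)/def2-SVP, 6.0 eV, is larger than the gap from the HOMO of partner B to the LUMO of partner A at B3LYP-D3(BJ)/def2-SVP, 5.4 eV.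

For the whole step from left to right, the calculation arrives at a reaction energy in free energy (low modes after Grimme, 1 atm) between the separate, relaxed molecules of the two sides at ωB97M-V/def2-TZVP//B3LYP-D3(BJ)/def2-SVP in the gas phase that comes to -37.6 kcal/mol.

The saddle point itself stands at a 4.2 kcal/mol barrier in electronic energy above the separated molecules at B3LYP-D3(BJ)/def2-SVP in the gas phase.

Counted in free energy, the step has a 20.7 kcal/mol barrier in free energy (low modes after Grimme, 1 atm) above the separated molecules at ωB97M-V/def2-TZVP//B3LYP-D3(BJ)/def2-SVP in the gas phase. The blind forecast of 23.0 kcal/mol for the barrier in free energy (low modes after Grimme, 1 atm) above the separated molecules at ωB97M-V/def2-TZVP//B3LYP-D3(BJ)/def2-SVP in the gas phase came out 2.3 kcal/mol too high.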